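As drawn, the reaction is `CO/[CH:6]=[CH:9]/CCC/[CH:7]=[CH:5]/[C:8](C(F)(F)F)=[CH2:1]>>CO[C@H:6]1[CH2:1][C:8](C(F)(F)F)=[CH:5][C@@H:7]2CCC[C@@H:9]21`, with a methoxy group on C6, a trifluoromethyl group on C8 and a chain of three methylene groups running from C9 to C7.

As drawn, from left to right, this step is an intramolecular Diels-Alder reaction.

On the left stands one open-chain molecule with three carbon-carbon double bonds. Two of them are conjugated and make up the diene that runs through C1, C8, C5 and C7. The third lies between C6 and C9, and the methylene chain separates it from the diene. C1 is a methylene end with two hydrogens. C7, the other end of the diene, bears one hydrogen and the chain. C8 bears the trifluoromethyl group and no hydrogen, while C5 bears one hydrogen. C6 bears one hydrogen and the methoxy oxygen, and C9 bears one hydrogen and the chain. The double bonds C5-C7 and C6-C9 are both drawn trans.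

On the right stands one bicyclic molecule, in which a ring of six carbons shares one bond with a ring of five carbons. The three methylene groups lie in the ring of five. New on the product side are the single bonds C1-C6 and C7-C9, and C7-C9 is the bond the two rings share. No bond breaks. C1-C8, C5-C7 and C6-C9 each drop to a single bond, and C8-C5 rises to a double bond. The trifluoromethyl group now stands on a ring carbon of that double bond. C6, C7 and C9 are stereocentres in the product, each drawn with a defined configuration.

One set of geometries, optimised at B3LYP-D3(BJ)/def2-SVP, serves both levels; the energies are electronic, in the gas phase; reaction energies are differences between the reactant and the product, each at its lowest located minimum. For this step the calculation gives a reaction energy of -35.5 kcal/mol at B3LYP-D3(BJ)/def2-SVP and of -39.1 kcal/mol at ωB97M-V/def2-TZVP; the shift is -3.6 kcal/mol. Within the class, over 360 counted steps, the same change of level shifts the reaction energy by -3.7 kcal/mol in the median, by -4.9 kcal/mol to -2.0 kcal/mol in eight of ten; this step is among those counted and lies inside that span. For a further step of this class, its reaction energy at B3LYP-D3(BJ)/def2-SVP less 3.7 kcal/mol stands for the one at ωB97M-V/def2-TZVP, give or take 1.7 kcal/mol, that span's farthest reach from its median; that margin is on the change of level alone. This step by the rule: -35.5 kcal/mol less 3.7 kcal/mol comes to -39.2 kcal/mol; the value computed at ωB97M-V/def2-TZVP is -39.1 kcal/mol, a gap of 0.1 kcal/mol, inside the margin.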